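`C[C:3](N/[C:1](N)=[CH:5]/O)=[O:2]`

Drawing, read as it stands: C3 is an amide carbonyl carbon with a methyl group on it and O2 double-bonded to it, C1 carries an amino group, C5 carries a hydroxyl group and one hydrogen, and C1 is double-bonded to C5: `C[C:3](N/[C:1](N)=[CH:5]/O)=[O:2]>>C[C@@:3]12N[C@:1]1(N)[C@@H:5](O)[O:2]2`.

A carbon-carbon bond forms, a carbon-oxygen bond forms, a carbon-carbon double bond becomes a single bond and a carbon-oxygen double bond becomes a single bond: this pattern the step shares with the other members of its class, steps that start from one molecule, all from a public data set, all recomputed at one level. In the steps of one class the same bonds change and the same ones share an atom; the members have at most 9 non-hydrogen atoms.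

The reactant is a single open-chain molecule: one nitrogen, carrying one hydrogen, links C3 to C1. Two bonds form: C3-C1 forms between the two carbons on that nitrogen, and C5-O2 forms between the hydroxyl-bearing carbon and the carbonyl oxygen. In the same step, C1-C5 drops to a single bond and C3-O2 drops to a single bond. At the saddle point the reacting atoms C1, C3, O2 and C5 form a ring of four atoms.

The product is bicyclic: a new three-membered ring of C3, C1 and the linking nitrogen shares the new C3-C1 bond with a new four-membered ring of C3, C1, C5 and O2. Beyond the ring bonds, C3 bears the methyl group, C1 the amino group, and C5 the hydroxyl group and one hydrogen.

Both barriers count from the minimum at the reactant end of the path, at B3LYP-D3(BJ)/def2-SVP in the gas phase, with geometries and harmonic frequencies of that level; in this class one molecule passes through the saddle point. Vibrations keep half a quantum each even at absolute zero: the zero-point energy; its change on the way to the saddle point goes into the barrier. -1.6 kcal/mol: that is the correction of this step, whose barrier is 80.3 kcal/mol in electronic energy and 78.7 kcal/mol with zero-point energy. The class is counted over 107 steps: their median correction is -1.6 kcal/mol, and four in five of them fall between -2.5 kcal/mol and -1.0 kcal/mol; the step told here lies inside that range. With 1.6 kcal/mol taken off, the electronic barrier met the barrier with zero-point energy within 0.9 kcal/mol in at least four of five counted steps; the same serves for a further step of the class. Here: 78.7 kcal/mol with the median correction, 78.7 kcal/mol by the calculation: 0.0 kcal/mol apart, inside the margin.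

How often such an estimate holds was counted on some computed cases of the class; for further cases it may hold less often.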